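`CC[S@:3](=O)[O:5][CH2:7][C:8]#[C:2]c1cccc(OC)c1`

C2-S3 to make, C7-O5 to break: what does that ask of the two structures in `CC[S@:3](=O)[O:5][CH2:7][C:8]#[C:2]c1cccc(OC)c1>>CC[S:3](=O)(=[O:5])[C:2](c1cccc(OC)c1)=[C:8]=[CH2:7]`?

As drawn, from left to right, this step is a [2,3] rearrangement of a propargyl sulfinate to an allenyl sulfone.

Start on the left side. S3 is a stereocentre as drawn, and it carries an ethyl group, one doubly bonded oxygen and the singly bonded O5. O5 links S3 to the methylene carbon C7. C7 is bonded to C8, and C8 is joined by a triple bond to C2. C2 carries a benzene ring, and that ring has a methoxy group meta to C2.

On the right side stands the allenyl sulfone. S3 carries the ethyl group, two doubly bonded oxygens, one of them O5, and C2. The drawing has no stereo mark at S3. C2 carries S3 and the benzene ring and has a double bond to C8. C8 has a second double bond, to C7, and C7 is a terminal methylene end with two hydrogens.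

Now compare the two sides bond by bond. The new bond is C2-S3, and it joins sulfur to the alkyne carbon that bears the ring. The atoms S3, O5, C7, C8 and C2 make a chain of five in the reactant, and this new bond joins its two ends. C7-O5 is lost, and it lies inside that chain. O5-S3 rises to a double bond. C8-C7 rises to a double bond as well. C2-C8, a triple bond in the reactant, drops to a double bond.

Both levels are run on one set of geometries, from B3LYP-D3(BJ)/def2-SVP; electronic energies in the gas phase are used throughout; by reaction energy is meant the difference between the reactant and the product, each at its lowest located minimum.

This step's reaction energy reads 1.2 kcal/mol at B3LYP-D3(BJ)/def2-SVP and -11.2 kcal/mol at ωB97M-V/def2-TZVP; the shift is -12.4 kcal/mol; the two levels give the reaction energy opposite signs.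

Among the 85 steps counted for this class, the same change of level shifts the reaction energy by -12.5 kcal/mol in the median, by -13.7 kcal/mol to -11.4 kcal/mol in eight of ten; this step, one of those counted, lies inside that span.

For a further step of this class, the estimate of the reaction energy at ωB97M-V/def2-TZVP is the value at B3LYP-D3(BJ)/def2-SVP less 12.5 kcal/mol, with a margin of 1.2 kcal/mol, as far as that span reaches from the median; such a margin covers the move from one level to the other and says nothing of the error left at the second.

Applied to this step, the rule turns 1.2 kcal/mol into -11.3 kcal/mol (less 12.5 kcal/mol); the calculation at ωB97M-V/def2-TZVP has -11.2 kcal/mol; the two values lie 0.1 kcal/mol apart, inside the margin; if the 12.5 kcal/mol is left out, the gap comes to 12.4 kcal/mol.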